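How does the silyl group get from one oxygen to the other in `C[C:4](=[O:7])/[CH:6]=[CH:2]\[O:3][SiH:8](C)C>>C/[C:4]([O:7][SiH:8](C)C)=[CH:6]/[CH:2]=[O:3]`, and how high is the barrier?

Start with the two bonds that are made and broken: O7-Si8 forms and O3-Si8 breaks. Those are the only two bonds that appear or vanish in the drawing; everything else is a change of bond order along the chain between the two oxygens. Read that chain from one end: O3, C2, C6, C4, O7, five atoms in a row. In the reactant O3 is joined to C2 by a single bond, C2 and C6 share a double bond, C6 and C4 a single bond, and C4 and O7 a double bond. The product has each of these four the other way round. So C2-O3 rises to a double bond and C4-C6 rises to a double bond, while O7-C4 drops to a single bond and C6-C2 drops to a single bond.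

Now do the bookkeeping atom by atom. O7 gives up one of its two bonds to C4 and takes silicon in its place, so it still has two bonds. O3 parts with silicon and takes on a second bond to C2. Each of the carbons C2, C6 and C4 keeps four bonds. The reactant is a ketone at C4 with the silyl ether oxygen on C2; the product is an aldehyde at C2 with the silyl ether oxygen on C4. Both structures are neutral, and each holds one carbon-carbon double bond and one carbon-oxygen double bond. As drawn, C4 and O3 stand cis across the C6-C2 double bond, and in the product O7 and C2 stand cis across the C4-C6 double bond. The calculation follows all of this as one step through one saddle point.

So how high is the barrier for this transfer?

Each number in a solvent rests on single points at the gas-phase geometries, in electronic energy at B3LYP-D3(BJ)/def2-SVP, and is set against the gas phase; the barrier is counted from the minimum at the reactant end of the path; up to 0.5 kcal/mol counts as about the same. The calculation gives this silyl transfer a barrier of 7.8 kcal/mol in the gas phase. That saddle point lies on the path from the ketone to the aldehyde, with silicon passing from O3 to O7. In the conductor-like model acetonitrile lowers the barrier by 0.7 kcal/mol and toluene lowers it by 0.4 kcal/mol: the second counts as about the same as in the gas phase. In SMD acetonitrile lowers the barrier by 1.0 kcal/mol and toluene lowers it by 0.4 kcal/mol: the second counts as about the same as in the gas phase. Which of the two continuum models is used, the conductor-like one or SMD, moves the barrier by no more than 0.5 kcal/mol for either solvent. Silicon keeps its hydrogen and two methyl groups throughout the step. The charges are IAO charges. The labelled atoms are, as drawn, the carbonyl oxygen O7 and its carbon C4, the alkene carbons C6 and C2, the ether oxygen O3 and the silicon Si8; at them O7-Si8 forms, O3-Si8 breaks, C4-C6 rises to a double bond, C2-O3 rises to a double bond, O7-C4 drops to a single bond and C6-C2 drops to a single bond. At the transition state the labelled atoms bear about as much charge, signs aside, as at the reactant end of the path. In every 100 steps computed alike whose labelled atoms bear about as much charge, signs aside, at the transition state, acetonitrile in the conductor-like model lowers the barrier in 48, raises it in 17 and leaves it about the same in 35: this step belongs to the 48 with the lower barrier; in SMD acetonitrile lowers this step's barrier.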